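Student: When people quote "the barrier" of this step, which number do they mean, given that one saddle point can be quoted in several ways?

Tutor: Let us start with the drawing: `C/[N:2]=[C:8](\C(F)(F)F)[O:4][c:5]1ccc(-c2ccoc2)cc1>>C[N:2]([C:8](C(F)(F)F)=[O:4])[c:5]1ccc(-c2ccoc2)cc1`. On the left, N2 carries a methyl group and has a double bond to C8. C8 bears a trifluoromethyl group and O4, and O4 is joined to C5, a carbon of a benzene ring with a furan ring at the para position. On the right, N2 holds the methyl group, C8 and C5, and C8 has a double bond to O4. So C5-N2 forms and C5-O4 breaks, O4-C8 rises to a double bond, and C8-N2 drops to a single bond.

The step drawn here, read from left to right, is a Chapman rearrangement.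

The forecaster pictured N2 attacking C5 through its lone pair in a cyclic transition state. It reasoned that closing such a ring would cost energy. The forecaster thought that the furan ring would do nothing for the negative charge building on the benzene ring. It judged that the effects of the trifluoromethyl group on N2 and O4 would roughly cancel. The forecaster argued that the amide on the right should be worth more than the carbon-nitrogen double bond and ether link on the left. It assumed that swapping the aryl-oxygen bond for an aryl-nitrogen bond would cost a little. One would therefore expect a step that releases energy.

Before any number, one convention: energies are given in electronic energy at ωB97M-V/def2-TZVP//B3LYP-D3(BJ)/def2-SVP in the gas phase, unless something else is named, and a barrier is counted from the reactant at its lowest located minimum. The calculation places this step behind a barrier of 43.8 kcal/mol in electronic energy above the reactant at its lowest located minimum at ωB97M-V/def2-TZVP//B3LYP-D3(BJ)/def2-SVP in the gas phase. The blind forecast of 37.0 kcal/mol for the barrier in electronic energy above the reactant at its lowest located minimum at ωB97M-V/def2-TZVP//B3LYP-D3(BJ)/def2-SVP in the gas phase lies 6.8 kcal/mol under the calculated value.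

Now keep the saddle point and change the kind of energy. Zero-point energy comes first, with a barrier of 42.0 kcal/mol in electronic energy with zero-point energy above the reactant at its lowest located minimum at ωB97M-V/def2-TZVP//B3LYP-D3(BJ)/def2-SVP in the gas phase. Next stands a barrier of 42.0 kcal/mol in enthalpy above the reactant at its lowest located minimum at ωB97M-V/def2-TZVP//B3LYP-D3(BJ)/def2-SVP in the gas phase. Free energy brings a barrier of 42.7 kcal/mol in free energy (harmonic, 1 atm) above the reactant at its lowest located minimum at ωB97M-V/def2-TZVP//B3LYP-D3(BJ)/def2-SVP in the gas phase. The treatment of low modes after Grimme gives each vibration an entropy between that of a harmonic oscillator and that of a free rotor, closer to the rotor the softer the vibration, while zero-point energy and enthalpy stay harmonic. With that treatment we have a barrier of 42.3 kcal/mol in free energy (low modes after Grimme, 1 atm) above the reactant at its lowest located minimum at ωB97M-V/def2-TZVP//B3LYP-D3(BJ)/def2-SVP in the gas phase. The other standard state gives a barrier of 42.7 kcal/mol in free energy (harmonic, 1 M) above the reactant at its lowest located minimum at ωB97M-V/def2-TZVP//B3LYP-D3(BJ)/def2-SVP in the gas phase and a barrier of 42.3 kcal/mol in free energy (low modes after Grimme, 1 M) above the reactant at its lowest located minimum at ωB97M-V/def2-TZVP//B3LYP-D3(BJ)/def2-SVP in the gas phase.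

Next, keep the structures and swap the level of theory. On the geometries optimised at B3LYP-D3(BJ)/def2-SVP, the saddle point's and those of the minima on both sides, the barrier in electronic energy above the reactant at its lowest located minimum in the gas phase comes to 43.9 kcal/mol at B3LYP-D3(BJ)/def2-SVP, 42.1 kcal/mol at B3LYP-D3(BJ)/def2-TZVP, 47.9 kcal/mol at M06-2X/def2-TZVP, 43.9 kcal/mol at PBE0-D3(BJ)/def2-SVP and 43.8 kcal/mol at ωB97M-V/def2-TZVP. Set against the level of the geometries, the first comparison is this: in electronic energy in the gas phase, the change from B3LYP-D3(BJ)/def2-SVP to B3LYP-D3(BJ)/def2-TZVP//B3LYP-D3(BJ)/def2-SVP lowers the barrier, counted from the reactant at its lowest located minimum, by 1.8 kcal/mol. Then, in electronic energy in the gas phase, the change from B3LYP-D3(BJ)/def2-SVP to M06-2X/def2-TZVP//B3LYP-D3(BJ)/def2-SVP raises the barrier, counted from the reactant at its lowest located minimum, by 4.0 kcal/mol. Finally, in electronic energy in the gas phase, the change from B3LYP-D3(BJ)/def2-SVP to PBE0-D3(BJ)/def2-SVP//B3LYP-D3(BJ)/def2-SVP moves the barrier, counted from the reactant at its lowest located minimum, by 0.0 kcal/mol, which counts as about the same.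

Where does the step lead? The path has a -18.0 kcal/mol reaction energy in electronic energy between the minima at the two ends of the path at ωB97M-V/def2-TZVP//B3LYP-D3(BJ)/def2-SVP in the gas phase. The same ends show a -19.3 kcal/mol reaction energy in electronic energy between the minima at the two ends of the path at B3LYP-D3(BJ)/def2-SVP in the gas phase. The separated molecules have a -21.6 kcal/mol reaction energy in electronic energy between the separate, relaxed molecules of the two sides at ωB97M-V/def2-TZVP//B3LYP-D3(BJ)/def2-SVP in the gas phase. The blind forecast of -17.0 kcal/mol for the reaction energy in electronic energy between the separate, relaxed molecules of the two sides at ωB97M-V/def2-TZVP//B3LYP-D3(BJ)/def2-SVP in the gas phase lies 4.6 kcal/mol over the calculated value.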